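Reading `O=[C:5]1[O:4][CH2:7][C@@H:3]1c1ccoc1>>O=[C:5]=[CH:3]c1ccoc1.[O:4]=[CH2:7]` from the left: C3 carries a furan ring, bonded through its beta carbon, plus one hydrogen, and C3 is the single stereocentre drawn. C3 has two further neighbours in the reactant ring: C5, a carbonyl carbon, and C7, a methylene carbon. O4 is the ring oxygen and links C5 to C7, so C5 is the carbonyl carbon of a cyclic ester. The reactant `O=C1OC[C@@H]1c1ccoc1` is thus a four-membered ring of three carbons and one oxygen, with the furan ring attached as a substituent.

The step drawn here, read from left to right, is a [2+2] cycloreversion of a beta-lactone to a ketene and a carbonyl compound.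

Two ring bonds break, and they share no atom: C3-C7 and O4-C5. C3-C7 is the carbon-carbon single bond between the furan-bearing carbon and the methylene carbon. O4-C5 is the single bond between the ring oxygen and the carbonyl carbon. The furan ring is drawn unchanged on both sides, and no bond to hydrogen changes. The ring opens into two fragments, with C3 staying bonded to C5 and O4 staying bonded to C7. C3-C5 rises to a double bond, which makes `O=[C:5]=[CH:3]c1ccoc1` a ketene: C5 now has double bonds to both C3 and its carbonyl oxygen, and C3 bears the furan ring and one hydrogen and is no longer a stereocentre. C7-O4 rises to a double bond as well, which gives formaldehyde, `[CH2:7]=[O:4]`, with C7 bearing its two hydrogens.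

Both barriers are electronic energies in the gas phase, counted from the reactant at its lowest located minimum, on geometries from B3LYP-D3(BJ)/def2-SVP. The barrier of this step: 61.8 kcal/mol at M06-2X/def2-TZVP; 62.6 kcal/mol at ωB97M-V/def2-TZVP; the move, +0.8 kcal/mol. Its class, 161 steps computed alike, has a median of +0.7 kcal/mol for that change, with eight of ten from +0.1 kcal/mol to +1.6 kcal/mol: this step lies inside that span. Add the class's median to a barrier at M06-2X/def2-TZVP: in eight of ten or more of these steps the sum lay within 0.9 kcal/mol of the barrier at ωB97M-V/def2-TZVP; on a next step of the class allow for as much. On this step itself 61.8 kcal/mol with the median added gives 62.5 kcal/mol, 0.1 kcal/mol from the 62.6 kcal/mol at ωB97M-V/def2-TZVP: within that allowance.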